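As drawn, the reactant `[CH2:7]=[CH:2][O:3][C@H:5]([CH:4]=[CH2:6])C1OCCO1` carries three groups on the stereocentre C5: the ether oxygen O3, the vinyl group made of C4 and C6, and the acetal carbon of a five-membered dioxolane ring. O3 in turn bears a second vinyl group, C2 and C7. The labelled reaction is `C1COC([C@H:5]([O:3][CH:2]=[CH2:7])[CH:4]=[CH2:6])O1>>C1COC(/[CH:5]=[CH:4]/[CH2:6][CH2:7][CH:2]=[O:3])O1`. One bond forms, C7-C6, joining the two methylene ends of the vinyl groups, and one bond breaks, O3-C5. Around them the drawn double bonds shift. C2-O3 rises to a double bond, which makes C2 the aldehyde carbon of the product `[O:3]=[CH:2][CH2:7][CH2:6]/[CH:4]=[CH:5]/C1OCCO1`, and C5-C4 rises to a double bond next to the dioxolane ring. C7-C2 drops to a single bond, and C4-C6 drops to a single bond. The reacting atoms form a ring of six atoms at the transition state, and the path treated here is the boat.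

A forecaster who saw only the structures reasoned as follows. The forecaster argued that the boat should cost more than the chair arrangement normally taken by an open-chain ether of this kind, and it expected the barrier to come out above a typical chair value for that reason. The forecaster mistakenly thought that the acetal oxygens next to C5 could support positive charge building up on C5, when in fact they withdraw electrons inductively through the saturated acetal carbon, and it reasoned that O3 would donate toward C2. From this the forecaster inferred that the breaking of O3-C5 would run ahead of the making of C7-C6. The forecaster judged that the gain of a carbonyl group would pull the transition state toward the reactant side, but it thought that the boat would demand reorganisation, so it expected a central position. A single stage with one transition state and no intermediate was expected.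

Two conventions are needed for the calculation: what follows is electronic energy at B3LYP-D3(BJ)/def2-SVP in the gas phase wherever nothing else is named, with each barrier counted from the minimum at the reactant end of the path, and charges are IAO charges and bond orders are Wiberg bond orders in the IAO basis.

The place to begin is the reactant end, with the gap between the two methylene carbons and the ether bond at C5 as the things to look at: 2% into the stretch of the path in which the bonds change, the electronic energy at B3LYP-D3(BJ)/def2-SVP in the gas phase stands at 15.2 kcal/mol above the minimum at the reactant end of the path; C7-C6 is 2.80 Å long (bond order 0.03), O3-C5 is 1.52 Å long (0.84).

Where along this stretch does the energy reach its top? The transition state comes at 43% of the stretch of the path in which the bonds change. On that position, the blind forecast that the transition state would be central holds: judged by how far the bond changes have come, the transition state is central. The optimised saddle point stands for a 29.3 kcal/mol barrier in electronic energy above the minimum at the reactant end of the path at B3LYP-D3(BJ)/def2-SVP in the gas phase. A single-point energy on the same geometries yields a 36.5 kcal/mol barrier in electronic energy above the minimum at the reactant end of the path at ωB97M-V/def2-TZVP//B3LYP-D3(BJ)/def2-SVP in the gas phase. The blind forecast of 31.0 kcal/mol for the barrier in electronic energy above the minimum at the reactant end of the path at B3LYP-D3(BJ)/def2-SVP in the gas phase was 1.7 kcal/mol too high, which counts as a hit.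

Do the two sigma bonds change side by side? In the calculation, O3-C5 reaches half of its change at 35% of the stretch of the path in which the bonds change, whereas C7-C6 reaches half of its change at 60% of that stretch. As for the sequence, the blind forecast that O3-C5 would change before C7-C6 along the path holds: along the path C7-C6 lags behind O3-C5.

What remains is the product end, where the same two distances are worth reading again: 98% into the stretch of the path in which the bonds change, the electronic energy at B3LYP-D3(BJ)/def2-SVP in the gas phase stands at 3.1 kcal/mol above the minimum at the reactant end of the path; C7-C6 is 1.72 Å long (bond order 0.89), O3-C5 is 2.43 Å long (0.03).

Concerning the shape of the profile between these two ends, the blind forecast that the path would run in one stage holds: the path runs in one stage.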